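In `COC(OC)[C:2](=[O:7])[CH:3]=[C:8]=[O:10]` the ketone carbon C2 carries O7 and a dimethoxymethyl group, which is one carbon with one hydrogen and two methoxy groups. C2 is also joined to C3, a carbon with one hydrogen, and C3 is double-bonded to C8, the ketene carbon, which bears O10 and no hydrogen. The other molecule, `[CH:5]#[CH:4]`, is acetylene: C5 and C4 each hold one hydrogen and nothing else beyond the triple bond between them. The reaction as drawn is `COC(OC)[C:2](=[O:7])[CH:3]=[C:8]=[O:10].[CH:5]#[CH:4]>>COC(OC)[c:2]1[o:7][cH:5][cH:4][c:8](=[O:10])[cH:3]1`. As drawn, from left to right, this step is a [4+2] cycloaddition of an alpha-oxoketene with an alkyne to a 4H-pyran-4-one. Two bonds form, both to the acetylene. The ketone oxygen O7 takes C5 in the new bond O7-C5, and the ketene carbon C8 takes C4 in the new bond C8-C4. The four atoms O7, C2, C3 and C8 of the oxoketene make up the chain that the two acetylene carbons bridge. No bond breaks as drawn. Inside the chain the double bonds shift: O7-C2 drops to a single bond, C3-C8 drops to a single bond, and C2-C3 rises to a double bond. C5-C4 drops from a triple to a double bond. None of the bonds of the dimethoxymethyl group changes. What is new in the product `COC(OC)[c:2]1[cH:3][c:8](=[O:10])[cH:4][cH:5][o:7]1` is a six-membered ring with one oxygen in it. O7 is now the ring oxygen between C2 and C5, C8 is a ring carbon carrying O10 as a ketone, C2 still carries the dimethoxymethyl group, and C3, C4 and C5 each keep one hydrogen. The geometries come from B3LYP-D3(BJ)/def2-SVP; the barriers, electronic energies in the gas phase, count from the separated molecules. At M06-2X/def2-TZVP this step's barrier is 24.2 kcal/mol, at ωB97M-V/def2-TZVP 23.5 kcal/mol: a move by -0.7 kcal/mol. Among the 127 steps of its class computed alike the median move is -1.0 kcal/mol; between -1.6 kcal/mol and -0.3 kcal/mol lie eight of ten: this step lies inside that span. What to allow for on a next step of this class computed alike: 0.7 kcal/mol around the barrier at M06-2X/def2-TZVP with the class's median added, as in eight of ten or more of these steps. On this step itself 24.2 kcal/mol with the median added gives 23.2 kcal/mol, 0.3 kcal/mol from the 23.5 kcal/mol at ωB97M-V/def2-TZVP: within that allowance; taken as it is, the barrier at M06-2X/def2-TZVP misses that at ωB97M-V/def2-TZVP by 0.7 kcal/mol; this step is one of the 127 steps counted.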